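Bonds to make and break in `COC[C:1]([O:5][CH2:4][CH:7]=[CH2:9])=[S:3]>>COC[C:1](=[O:5])[S:3][CH2:9][CH:7]=[CH2:4]`: S3-C9 is the new bond, and O5-C4 is lost. The step drawn here, read from left to right, is a concerted [3,3] rearrangement of an O-allylic thiono compound to the S-allylic thiolo compound. Start with the reactant, `[CH2:9]=[CH:7][CH2:4][O:5][C:1](=[S:3])COC`. C1 is the thiocarbonyl carbon: it has a double bond to S3, a single bond to O5, and a methoxymethyl group. O5 carries the allyl chain, with C4 as the methylene on oxygen, C7 as the middle carbon and C9 as the terminal methylene, double-bonded to C7. At C1, C1-O5 rises to a double bond and S3-C1 drops to a single bond. In the chain, C4-C7 rises to a double bond and C7-C9 drops to a single bond. Product: `[CH2:4]=[CH:7][CH2:9][S:3][C:1](=[O:5])COC`, where C1 is a carbonyl carbon, S3 bears the allyl chain through C9, and C4 is the new terminal methylene.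

Counted from the reactant at its lowest located minimum: electronic energies, gas phase, geometries from B3LYP-D3(BJ)/def2-SVP throughout. -2.7 kcal/mol: by so much this step's barrier moves from B3LYP/def2-SVP, 31.5 kcal/mol, to B3LYP-D3(BJ)/def2-SVP, 28.8 kcal/mol. Over 201 steps of the class, computed alike, that change has a median of -2.2 kcal/mol; its middle eight tenths run from -3.5 kcal/mol to -1.0 kcal/mol: this step lies inside that span. For a next step computed alike expect the barrier at B3LYP-D3(BJ)/def2-SVP within 1.3 kcal/mol of its barrier at B3LYP/def2-SVP plus the class's median: of the steps counted, eight of ten or more bear that out. Left as it stands, this step's 31.5 kcal/mol at B3LYP/def2-SVP lies 2.7 kcal/mol from its barrier at B3LYP-D3(BJ)/def2-SVP; with the median added the sum reads 29.3 kcal/mol and misses by 0.5 kcal/mol: within the allowance. This step is itself among the 201 steps counted.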